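This case pairs two small molecules whose reacting atoms can all be read off the drawing. The aldehyde `[O:8]=[CH:1][CH2:9]O` carries a hydroxyl group on C9, the carbon next to the carbonyl carbon C1; C9 also bears H9, and O8 is the carbonyl oxygen. The alcohol `C[CH2:4][CH2:10][OH:5]` has its hydroxyl group, O5-H5, on C10, and C10 is bonded to C4, a methylene carbon that carries the methyl group. The drawn products are `O/[CH:9]=[CH:1]\[OH:8]`, `[CH2:10]=[O:5]` and `C[CH3:4]`. Three bonds break: C9-H9, O5-H5 and C10-C4. Two bonds form: H9-C4 and O8-H5. C9-C1 rises to a double bond, C1-O8 drops to a single bond, and C10-O5 rises to a double bond. H5 thus passes from O5 to O8, H9 passes from C9 to C4, and the reacting atoms form a ring of eight atoms at the transition state.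

From these structures one would expect H5 to be the most mobile atom of the set. The forecaster reasoned that O8 should accept it readily and that this transfer would begin almost at once. The forecaster judged C10-C4 to be the least polar of the breaking bonds, and mistook it for the stiffest, which is in fact O5-H5. It expected C10-C4 to lengthen only once O5 had gained alkoxide-like character and C4 could reach H9. The forecaster concluded that O5-H5 would change before C10-C4. The forecaster argued that an unactivated carbon-carbon bond would have to break in a neutral system with no strongly basic or acidic helper. Such a cleavage should demand a very high barrier, above those of ordinary enol or ene transfers. The forecaster expected a central transition state, with the proton transfer largely done and the carbon-carbon bond only partly stretched. That separation of events would give the path two stages around its single saddle.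

For the numbers that come next, unless something else is named, an energy here is an electronic energy at B3LYP-D3(BJ)/def2-SVP in the gas phase, and a barrier is counted from the complex of the two partners. Throughout, the bond orders are of Wiberg's kind, in the IAO basis.

Along the path, three things deserve attention: the distance of H9 from C4, the distance of H5 from O8, and the length of C10-C4. At 25% of the stretch of the path in which the bonds change the electronic energy at B3LYP-D3(BJ)/def2-SVP in the gas phase is 77.0 kcal/mol above the complex of the two partners, with H9-C4 at 1.72 Å (bond order 0.13), O8-H5 at 1.50 Å (0.17), C9-H9 at 1.18 Å (0.71), O5-H5 at 1.00 Å (0.69), C10-C4 at 2.05 Å (0.68).

Next comes the saddle point itself, and the question of where it lies. The transition state comes at 33% of the stretch of the path in which the bonds change. In the optimised structure at that saddle, the same five bonds can be read again. At 33% of the stretch of the path in which the bonds change the electronic energy at B3LYP-D3(BJ)/def2-SVP in the gas phase is 87.1 kcal/mol above the complex of the two partners, with H9-C4 at 1.40 Å (bond order 0.44), O8-H5 at 1.42 Å (0.26), C9-H9 at 1.51 Å (0.37), O5-H5 at 1.06 Å (0.60), C10-C4 at 2.09 Å (0.42). With H5 still closer to O5 than to O8, the proton transfer is less advanced at the saddle than the forecaster expected. The climb to this structure comes out as a barrier of 87.1 kcal/mol in electronic energy above the complex of the two partners at B3LYP-D3(BJ)/def2-SVP in the gas phase. Beside it stands a barrier of 91.6 kcal/mol in electronic energy above the complex of the two partners at ωB97M-V/def2-TZVP//B3LYP-D3(BJ)/def2-SVP in the gas phase. For the height of the saddle, the blind forecast of 55.0 kcal/mol for the barrier in electronic energy above the complex of the two partners at B3LYP-D3(BJ)/def2-SVP in the gas phase was 32.1 kcal/mol too low.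

The three breaking bonds can now be compared at this one structure. Among them, C10-C4 and C9-H9 are about equally far along at the transition state, and at the transition state, O5-H5 is less advanced than C9-H9. As to the place of the saddle on the path, the blind forecast that the transition state would be central holds: judged by how far the bond changes have come, the transition state is central.

How do the bonds change along the path: together, or one after the other? Each migrating hydrogen can be followed through its two bonds. Along the path C9-H9 and H9-C4 change together, and along the path O8-H5 and O5-H5 change together. The two bonds on which the question of sequence turns can each be placed on the path by a single mark. C10-C4 reaches half of its change at 31% of the stretch of the path in which the bonds change. O5-H5 reaches half of its change at 41% of that stretch. On their sequence, the blind forecast that O5-H5 would change before C10-C4 along the path has the numbers leaning against it: they put C10-C4 ahead, though not by enough on every measure for a firm call. The forecast that the path would run in two stages does not hold: the path runs in one stage.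

The stretch closes at a point worth reading for the same five bonds. At 100% of the stretch of the path in which the bonds change the electronic energy at B3LYP-D3(BJ)/def2-SVP in the gas phase is 31.6 kcal/mol above the complex of the two partners, with H9-C4 at 1.10 Å (bond order 0.94), O8-H5 at 0.98 Å (0.77), C9-H9 at 2.50 Å (0.01), O5-H5 at 1.76 Å (0.10), C10-C4 at 2.87 Å (0.01). The point at 100% of that stretch is not the path's end: its energy stands 4.9 kcal/mol above the minimum at the product end of the path. The calculation gives a reaction energy of 26.7 kcal/mol in electronic energy between the minima at the two ends of the path at B3LYP-D3(BJ)/def2-SVP in the gas phase.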